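Study notes on one step, as drawn: `N#Cc1ccc([N:1]=[N+:8]=[N-:6])cc1.O=[N+]([O-])[C:5]1=[CH:9]CCC1>>N#Cc1ccc([N:1]2[N:8]=[N:6][C@@H:9]3CCC[C@:5]23[N+](=O)[O-])cc1`. The forecaster thought of the nitro group on C5 at once: it should leave this alkene strongly electron-poor.

As drawn, from left to right, this step is a 1,3-dipolar cycloaddition of an azide to an alkene.

Partner A is `N#Cc1ccc([N:1]=[N+:8]=[N-:6])cc1`, which bears N1, N6 and N8, and partner B is `O=[N+]([O-])[C:5]1=[CH:9]CCC1`, which bears C5 and C9.

Reading the drawing before going on: the azide chain runs N1, N8, N6, and N1 sits on an aryl ring with a cyano group para to it. In partner B the double bond joins C5 and C9 inside a five-membered carbocycle. C5 carries the nitro group and C9 carries a hydrogen. Two bonds form, N1-C5 and N6-C9. The product is a five-membered ring of three nitrogens and two carbons, fused to the carbocycle.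

Back to the forecast. The main orbital interaction should run from the azide's filled orbital to the alkene's empty one. The forecaster reasoned that the filled orbital would be largest on N6 (a mistake, since in an azide it is largest on the substituted nitrogen, here N1) and the empty one largest on C9. It concluded that the step should be markedly asynchronous, with N6-C9 considerably ahead of N1-C5. The forecaster argued that N1-C5 would be held back further, since C5 would become a fully substituted carbon and N1 would carry the aryl group.

For the height of the barrier, two substituents had to be weighed. The cyano group was thought to lower the azide's filled orbital and raise the barrier somewhat. The nitro group should pull the barrier the other way. The forecaster judged that the azide's bending and the pyramidalizing of two ring carbons would add to the cost. For the geometry, it expected N6-C9 to be stretched at the transition state and N1-C5 to be stretched well beyond it. Both new bonds would still be long and the bending only partly developed, so the forecaster concluded that the transition state should lie in the middle of the path.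

Now to the calculation. The level is ωB97M-V/def2-TZVP//B3LYP-D3(BJ)/def2-SVP in the gas phase, the energies are given in electronic energy and a barrier is counted from the complex of the two partners, unless something else is named.

How high is the climb? With the saddle point and the minima on both sides kept as optimised at B3LYP-D3(BJ)/def2-SVP, the barrier in electronic energy above the complex of the two partners in the gas phase comes to 17.9 kcal/mol at B3LYP-D3(BJ)/def2-SVP, 17.5 kcal/mol at B3LYP/6-31G(d), 24.8 kcal/mol at M06-2X/def2-TZVP, 16.9 kcal/mol at PBE0-D3(BJ)/def2-SVP and 22.6 kcal/mol at ωB97M-V/def2-TZVP. The blind forecast of 19.5 kcal/mol for the barrier in electronic energy above the complex of the two partners at ωB97M-V/def2-TZVP//B3LYP-D3(BJ)/def2-SVP in the gas phase was 3.1 kcal/mol too low.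

The whole step carries a reaction energy that comes to -27.3 kcal/mol between the minima at the two ends of the path, in electronic energy at ωB97M-V/def2-TZVP//B3LYP-D3(BJ)/def2-SVP in the gas phase. Along the path the bonds change in one stage.

What does the top of the climb look like? The transition state carries a single imaginary frequency of 392i cm-1. Of the stretching of the two forming bonds in the imaginary mode, N6-C9 makes up 67%.

Next, the geometry of the forming bonds, one at a time. The optimised structure has N1-C5 at 2.19 Å at the transition state. The forecast of 2.40 Å for N1-C5 was 0.21 Å too long.

The partner bond appears with N6-C9 at 2.03 Å. The forecast of 2.08 Å for N6-C9 was 0.05 Å too long, which counts as a hit.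

For scale, the finished ring has N1-C5 at 1.44 Å at the product end of the path and N6-C9 at 1.47 Å.

Lengths are one measure, and electrons are another. For the second measure, the bond orders are of Wiberg's kind, in the IAO basis and the charges are IAO charges, at B3LYP-D3(BJ)/def2-SVP.

How does charge move between the partners? Partner A has taken up 0.04 e of charge at the transition state, and partner B has given up 0.04 e of charge at the transition state. Atom by atom, N1 starts with a charge of -0.25 e on N1 at the reactant end of the path and comes to a charge of -0.17 e on N1 at the transition state. The carbon it meets starts with a charge of 0.03 e on C5 at the reactant end of the path and comes to a charge of 0.06 e on C5 at the transition state.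

What about the bonds inside the partners? The calculation has an N1-N8 bond order of 1.39, a C5-C9 bond order of 1.42 and an N8-N6 bond order of 2.08.

The forming bonds come last in these notes, with an N1-C5 bond order of 0.28 and an N6-C9 bond order of 0.41. How far has each come? N1-C5 has covered 28% of the way to its product bond order, and N6-C9 has covered 42% of the way to its product bond order. The two forming bonds have made 35% of their change in bond order on average. The step carries a synchronicity of 0.81 at the transition state.

On the place of the transition state along the path, the blind forecast that the transition state would be central does not hold: the transition state is early.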